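`O=C(C(F)(F)F)[C:6]1=[CH:9][CH2:3][CH2:4]1>>O=C(C(F)(F)F)[C:6]([CH:9]=[CH2:3])=[CH2:4]`

`N#Cc1ccc([C:6]2=[CH:9][CH2:3][CH2:4]2)cc1>>N#Cc1ccc([C:6]([CH:9]=[CH2:3])=[CH2:4])cc1`

The two reactions drawn here belong to one class: read from left to right, each is an electrocyclic ring opening of a cyclobutene.

Both reactants contain the same four-membered carbon ring with one ring double bond. Around this ring run C6, C9, C3 and C4: C9-C6 is the double bond, C3 and C4 are methylene carbons, C9 bears one hydrogen and C6 bears the substituent. The same bonds change in the trifluoroacetyl member and the 4-cyanophenyl member. C3-C4 breaks, and no bond forms between atoms that were unbonded. C9-C6 drops to a single bond, C3-C9 rises to a double bond and C6-C4 rises to a double bond. The group that differs stands on C6, an atom that is an end of C9-C6 and of C6-C4 and is bonded to C4, one end of the breaking bond. In the trifluoroacetyl member, C6 is joined to the carbonyl carbon of a ketone whose other substituent is a trifluoromethyl group. In the 4-cyanophenyl member, C6 is joined to a benzene ring with a cyano group at the opposite ring position. Each product is an open-chain diene: C4 is a methylene end on C6, C3 is a methylene end on C9, and the group on C6 is unchanged as drawn.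

A gap is called only where it is larger than 1.0 kcal/mol; the geometries come from B3LYP-D3(BJ)/def2-SVP for both levels; all barriers here are electronic energies in the gas phase; either member's barrier starts from the reactant at its lowest located minimum. At B3LYP-D3(BJ)/def2-SVP, the trifluoroacetyl member has a barrier of 34.1 kcal/mol and the 4-cyanophenyl member one of 35.4 kcal/mol; the trifluoroacetyl member's is the lower by 1.3 kcal/mol. The trifluoroacetyl member comes to a barrier of 36.1 kcal/mol at ωB97M-V/def2-TZVP, the 4-cyanophenyl member to one of 37.1 kcal/mol; with 1.0 kcal/mol between the two, the barriers are too close to call. Going from B3LYP-D3(BJ)/def2-SVP to ωB97M-V/def2-TZVP, the barrier of the trifluoroacetyl member moves by +2.0 kcal/mol, that of the 4-cyanophenyl member by +1.7 kcal/mol; the 4-cyanophenyl member's barrier less the trifluoroacetyl member's makes a gap of +1.3 kcal/mol before the change and of +1.0 kcal/mol after, a move of 0.3 kcal/mol. Taking the counted pairs of the class together, 177 pairs of 120 reactions, the same change of level moves a barrier by 2.3 kcal/mol in the median and a pair's gap by 0.3 kcal/mol, sizes without sign; eight of ten gaps move by 1.1 kcal/mol or less; among the 110 pairs with a called gap at B3LYP-D3(BJ)/def2-SVP the order is the same at ωB97M-V/def2-TZVP for 99, the other way round for none and too close to call for 11; this pair is among those counted. With a further pair of the class in view, take the gap at B3LYP-D3(BJ)/def2-SVP as the estimate of the gap at ωB97M-V/def2-TZVP, usually to within 1.1 kcal/mol; against a gap's 0.3 kcal/mol, a barrier's own median move is 2.3 kcal/mol: twice as much or more; none of these numbers says how accurate either level is. This pair's gap moves by 0.3 kcal/mol, within the 1.1 kcal/mol that eight of ten keep; and the order that is called at B3LYP-D3(BJ)/def2-SVP cannot be called at ωB97M-V/def2-TZVP.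

How often such an estimate holds was counted on some computed cases of the class; for further cases it may hold less often.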